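As someone who makes molecules, I start where the forecaster started. The forecaster could see the drawn structures and the bonds that change; the calculation's numbers stayed hidden from it. The drawing is this: `C[N:7]1[C:5](=[O:1])[C:2](=O)[C:3](Cl)=[C:6]1c1ccccc1>>C/[N:7]=[C:6](\c1ccccc1)[C:3](Cl)=[C:2]=O.[C-:5]#[O+:1]`. The step drawn here, read from left to right, is a loss of carbon monoxide from a pyrrole-2,3-dione to an imidoylketene.

The starting material is a five-membered ring. Around it run N7, C5, C2, C3 and C6. C5 carries O1 and C2 carries a second oxygen, so the ring holds two neighbouring carbonyl groups. C3 bears the chlorine, C6 bears the phenyl group and N7 bears the methyl group. C3 and C6 share the ring double bond. Two bonds break, N7-C5 and C5-C2, and C5 leaves with O1 as carbon monoxide, with C5-O1 rising to a triple bond. What stays behind opens into a chain: N7-C6 rises to a double bond, C2-C3 rises to a double bond, and C3-C6 drops to a single bond.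

The forecaster reasoned that the methyl and phenyl groups would stabilise the forming imine. It reasoned that the chlorine on C3 would help spread charge toward the forming ketene. The forecaster concluded that these groups should keep the barrier in check. The forecaster expected the two bonds to break unequally. The forecaster judged C5-C2 the weakest bond in the ring, and it expected that bond to be stretched far at the transition state. The forecaster expected N7-C5 to keep support from the nitrogen lone pair and to stretch only modestly. The forecaster reasoned that the products would take shape largely beyond the transition state, and it expected that point to stand central, with both bonds partly cleaved.

Now to the calculation. Energies are given in electronic energy at ωB97M-V/def2-TZVP//B3LYP-D3(BJ)/def2-SVP in the gas phase and a barrier is counted from the reactant at its lowest located minimum, unless something else is named. Getting the ring to give up carbon monoxide takes a 47.8 kcal/mol barrier in electronic energy above the reactant at its lowest located minimum at ωB97M-V/def2-TZVP//B3LYP-D3(BJ)/def2-SVP in the gas phase. The blind forecast of 33.0 kcal/mol for the barrier in electronic energy above the reactant at its lowest located minimum at ωB97M-V/def2-TZVP//B3LYP-D3(BJ)/def2-SVP in the gas phase was 14.8 kcal/mol too low. The step as a whole carries a reaction energy that comes to 36.6 kcal/mol in electronic energy between the separate, relaxed molecules of the two sides at ωB97M-V/def2-TZVP//B3LYP-D3(BJ)/def2-SVP in the gas phase.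

Next comes the geometry at the top of that climb. On the nitrogen side of C5, the optimised structures have an N7-C5 distance of 1.39 Å at the reactant end of the path and an N7-C5 distance of 2.16 Å at the transition state. The forecast of 1.65 Å for N7-C5 was 0.51 Å too short. On the carbonyl side of C5, the ring goes from a C5-C2 distance of 1.56 Å at the reactant end of the path to a C5-C2 distance of 2.32 Å at the transition state. The forecast of 2.10 Å for C5-C2 was 0.22 Å too short.

That leaves the character of the transition state, and here bond orders are Wiberg bond orders in the IAO basis and charges are IAO charges, at B3LYP-D3(BJ)/def2-SVP. The departing carbon appears as C5 with a charge of 0.38 e at the reactant end of the path and C5 with a charge of 0.18 e at the transition state. Its ring neighbour appears as C2 with a charge of 0.30 e at the reactant end of the path and C2 with a charge of 0.43 e at the transition state. The two breaking bonds show an N7-C5 bond order of 0.27 and a C5-C2 bond order of 0.21. The bonds taking up the change show an N7-C6 bond order of 1.70, a C5-O1 bond order of 2.35 and a C2-C3 bond order of 1.49. The old ring double bond shows a C3-C6 bond order of 1.11. Along the path the bonds change in one stage. On average the two breaking bonds stand at 77% of their change in bond order at the transition state. The blind forecast that the transition state would be central does not hold: the transition state is late.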